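In `COC(=O)Oc1ccc([C:9]#[N+:1][S-:5])cc1.Cl[C:7]#[CH:4]>>COC(=O)Oc1ccc(-[c:9]2[n:1][s:5][cH:4][c:7]2Cl)cc1`, C9 of the aryl reactant bears a benzene ring, and that ring carries a methyl carbonate group, joined through oxygen, para to C9. C9 is triply bonded to N1, which bears the formal positive charge, and N1 is joined to the terminal S5, which bears the formal negative charge. Neither N1 nor S5 carries a substituent. The second reactant is chloroethyne: C7 bears the chlorine atom, C4 bears the hydrogen atom, and the two carbons are joined by a triple bond. The step drawn here, read from left to right, is a 1,3-dipolar cycloaddition of a nitrile sulfide to an alkyne. The nitrile sulfide contributes the three-atom chain C9, N1 and S5, and the alkyne contributes the two atoms C7 and C4. Two bonds form between the reactants, and the labels fix which ends meet. C9-C7 forms between the aryl-bearing carbon of the nitrile sulfide and the chlorine-bearing carbon of the alkyne. S5-C4 forms between the sulfur end of the nitrile sulfide and the hydrogen-bearing carbon of the alkyne. No bond breaks, and every atom of both reactants ends up in the one product. What is new in that product is an isothiazole, a five-membered ring of C9, N1, S5, C4 and C7, in which C9 bears the benzene ring, C7 the chlorine atom and C4 the hydrogen atom. C9-N1 and C7-C4, each drawn as a triple bond in its reactant, are now bonds of this ring, and the product as drawn has no formal charges.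
On geometries from B3LYP-D3(BJ)/def2-SVP throughout: electronic energies in the gas phase, with barriers from the separated molecules. From B3LYP-D3(BJ)/def2-SVP to B3LYP-D3(BJ)/def2-TZVP this step's barrier goes from 8.4 kcal/mol to 10.7 kcal/mol: by +2.3 kcal/mol. Eight of ten of the 322 steps of its class computed alike show a move between +1.8 kcal/mol and +3.4 kcal/mol, with a median of +2.3 kcal/mol: this step lies inside that span. The barrier at B3LYP-D3(BJ)/def2-SVP with the class's median added came within 1.1 kcal/mol of the barrier at B3LYP-D3(BJ)/def2-TZVP in eight of ten or more of these steps: allow for as much on a next step of the class. For this step the sum is 10.7 kcal/mol and the barrier at B3LYP-D3(BJ)/def2-TZVP 10.7 kcal/mol: 0.0 kcal/mol apart, within the allowance; without the median added the miss is 2.3 kcal/mol; this step is one of the 322 steps counted.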